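`O=[N+]([O-])c1ccc([C@@H:4]2[CH:8]=[CH:5][O:9]2)cc1>>O=[N+]([O-])c1ccc(/[CH:4]=[CH:8]/[CH:5]=[O:9])cc1`

`C[Si](C)(C)[C@H:4]1[CH:8]=[CH:5][O:9]1>>C[Si](C)(C)/[CH:4]=[CH:8]/[CH:5]=[O:9]`

Read from left to right, both reactions drawn here are of one class: each is a four-electron ring opening of a 2H-oxete.

The ring is common to both reactants: in the 4-nitrophenyl member and the trimethylsilyl member alike, C4, C8, C5 and O9 close a four-membered ring of three carbons and one oxygen. C5 and C8 each carry one hydrogen and are joined by the ring's double bond. O9 links C5 to C4, and C4 is the one saturated ring atom, a stereocentre bearing one hydrogen and one substituent. In both reactions one bond is broken and none is made: O9-C4 breaks, and the ring opens to a chain. C5-C8 drops to a single bond. C8-C4 rises to a double bond. O9-C5 also rises to a double bond, and C5 becomes an aldehyde carbon. The one group that differs stands directly on C4, an end of the bond that breaks. In the 4-nitrophenyl member, C4 is attached to a carbon of a benzene ring that has a nitro group in the para position. In the trimethylsilyl member, C4 is attached to a silicon atom bearing three methyl groups. Each product is an open-chain enal, with its group and the aldehyde carbon trans across C4-C8.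

At 1.0 kcal/mol or less a gap counts as too close to call; the two barriers have one kind of zero: the reactant at its lowest located minimum; each structure is the one optimised at B3LYP-D3(BJ)/def2-SVP, whatever the level of its energy; the kind of energy and the medium stay the same throughout: electronic energy, in the gas phase.

The barriers at B3LYP-D3(BJ)/def2-SVP are 18.6 kcal/mol for the 4-nitrophenyl member and 25.4 kcal/mol for the trimethylsilyl member; the gap is 6.8 kcal/mol, and the lower barrier is the 4-nitrophenyl member's.

At ωB97M-V/def2-TZVP the barrier is 22.7 kcal/mol for the 4-nitrophenyl member and 28.3 kcal/mol for the trimethylsilyl member, a gap of 5.6 kcal/mol with the 4-nitrophenyl member as the lower.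

With the change of level the 4-nitrophenyl member's barrier moves by +4.1 kcal/mol and the trimethylsilyl member's by +2.9 kcal/mol; the gap between the two, counted as the trimethylsilyl member's barrier less the 4-nitrophenyl member's, changes from +6.8 kcal/mol to +5.6 kcal/mol, by 1.2 kcal/mol.

For the 368 pairs counted in this class, which 264 reactions make up, the median size of a barrier's move is 3.5 kcal/mol, that of a gap's move 0.3 kcal/mol; 1.5 kcal/mol or less holds for eight of ten gaps; where the gap is called at B3LYP-D3(BJ)/def2-SVP, in 296 pairs, the order holds at ωB97M-V/def2-TZVP in 279, turns in none and is too close to call in 17; this pair is among those counted.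

Should a further pair of this class come up, what the gap is at B3LYP-D3(BJ)/def2-SVP serves as the estimate at ωB97M-V/def2-TZVP, and 1.5 kcal/mol is what eight of ten keep within; a single barrier is another matter: its median move, 3.5 kcal/mol, is at least twice the gap's, 0.3 kcal/mol; these numbers are on the change of level alone, not on how true either level is.

For this pair the gap's move is 1.2 kcal/mol: within the 1.5 kcal/mol of eight in ten; the 4-nitrophenyl member has the lower barrier at B3LYP-D3(BJ)/def2-SVP and at ωB97M-V/def2-TZVP alike: the order holds.

How often such an estimate holds was counted on some computed cases of the class; for further cases it may hold less often.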